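Study notes, for later: the bonds to make and break, tracked by atom label through `C[C:7](C1CC1)=[CH2:1].C[C:8](=[O:4])[O:3][OH:9]>>C[C@@:7]1(C2CC2)[CH2:1][O:9]1.C[C:8]([OH:4])=[O:3]`. The step drawn here, read from left to right, is an epoxidation of an alkene by a peracid (the Prilezhaev reaction). C1-O9, C7-O9 and H9-O4 are new on the product side; O9-H9 and O9-O3 are gone. On the left stand two molecules. One is the alkene `[CH2:1]=[C:7](C)C1CC1`, with its double bond between C1 and C7: C1 is a methylene end carrying two hydrogens, and C7 carries a methyl group and a cyclopropyl group. The other is peracetic acid `C[C:8](=[O:4])[O:3][OH:9]`, where C8 bears a methyl group, a double bond to O4 and a single bond to O3, and the chain runs on from O3 to O9 and ends in H9. On the right stand two molecules as well. The epoxide `C[C@@:7]1(C2CC2)[CH2:1][O:9]1` has a three-membered ring of two carbons and one oxygen. Its oxygen is O9, which passes from O3 to the alkene carbons, and C7 is drawn there with a defined configuration. Acetic acid `C[C:8](=[O:3])[OH:4]` is what remains of the peracid. H9 passes from O9 to O4. C1-C7 drops to a single bond, C8-O4 drops to a single bond, and C8-O3 rises to a double bond. Reaction energies are differences between the separate, relaxed molecules of the two sides; both levels are run on one set of geometries, from B3LYP-D3(BJ)/def2-SVP; the comparison is of electronic energies in the gas phase. From B3LYP-D3(BJ)/def2-SVP to ωB97M-V/def2-TZVP this step's reaction energy goes from -50.5 kcal/mol to -52.1 kcal/mol; that is a shift of -1.6 kcal/mol. In this class, with 503 steps counted, shifts run from -2.8 kcal/mol to -1.4 kcal/mol in eight cases of ten, with a median of -2.0 kcal/mol; this step, one of those counted, lies inside that span. With a further step of this class in hand, the class's rule gives that step's reaction energy at ωB97M-V/def2-TZVP as the one at B3LYP-D3(BJ)/def2-SVP less 2.0 kcal/mol, with a margin of 0.8 kcal/mol, as far as that span reaches from the median; it is the shift's spread that the margin measures: how near either level comes to the true value is another matter. Applied to this step, the rule turns -50.5 kcal/mol into -52.5 kcal/mol (less 2.0 kcal/mol); the value computed at ωB97M-V/def2-TZVP is -52.1 kcal/mol; the difference, 0.4 kcal/mol, is inside the margin.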